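`[CH:1]#[N+:8][NH-:5].C[Si](C)(C)C[C:7]#[CH:4]`

Start with the ring: at the saddle point the reacting atoms form a ring of five, C1, N8 and N5 from one partner, C7 and C4 from the other. The step as drawn, with labels on those atoms: `[CH:1]#[N+:8][NH-:5].C[Si](C)(C)C[C:7]#[CH:4]>>C[Si](C)(C)C[c:7]1[nH:5][n:8][cH:1][cH:4]1`. As drawn, from left to right, this step is a 1,3-dipolar cycloaddition of a nitrile imine to an alkyne.

Left-hand partner first. `[CH:1]#[N+:8][NH-:5]` is the nitrile imine, a chain of three atoms that carries two hydrogens and nothing else. C1 bears one hydrogen and is triple-bonded to N8. N8 bears the formal positive charge and has no hydrogen. N5 bears the formal negative charge and the other hydrogen. So C1 and N5 are the two ends of the chain, with N8 in the middle.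

The other partner, `C[Si](C)(C)C[C:7]#[CH:4]`, is the alkyne. Its triple bond runs between C4 and C7. C4 is the terminal carbon and bears one hydrogen. C7 bears a methylene group, and that methylene carbon bears the trimethylsilyl group. So the one substituent of any size on the reacting atoms is this trimethylsilylmethyl group on C7, with silicon one carbon removed from C7.

Now the bonds. Two new bonds form. C1-C4 forms between the carbon end of the chain and the terminal alkyne carbon. N5-C7 forms between the nitrogen end of the chain and the substituted alkyne carbon. Atoms joined on the left all stay joined on the right, so nothing breaks outright. C1-N8 and C4-C7 are triple bonds on the left, and each is a double bond in the product when that is drawn with localised bonds. N8-N5 is drawn single on both sides.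

The product `C[Si](C)(C)C[c:7]1[nH:5][n:8][cH:1][cH:4]1` is a pyrazole, a five-membered ring with the atoms in the order N5, N8, C1, C4, C7. The formal charges of the chain are gone from the drawing. N5 still bears its hydrogen and stands between N8 and C7. C1 and C4 each still bear theirs. The methylene group and the trimethylsilyl group come through unchanged, attached to C7, right beside N5.

Energies are electronic, at B3LYP-D3(BJ)/def2-SVP in the gas phase, counted from the complex of the two partners; how far a bond has come means the share made of its change in Wiberg bond order between the path's two ends. The barrier comes to 13.2 kcal/mol, the reaction energy to -102.6 kcal/mol. The saddle point in numbers: C1-C4 2.26 Å (bond order 0.25) and N5-C7 2.58 Å (bond order 0.15). At the saddle point the two forming bonds have come 15% of their way on the mean; its class, 149 steps computed alike, has a median of 15%, with eight of ten from 13% to 17%: this step lies inside that span. These steps split at their median reaction energy, -107.9 kcal/mol: the more downhill half has its saddle points at a median of 14%, the other half at 16%: in this class the two halves do not part clearly; this step is of the less downhill half. Beside two other classes computed alike, from the most downhill on, each with its median reaction energy and the median of how far the bonds have come at its saddle points: this step's own class, 149 steps: -107.9 kcal/mol, 15%; 657 steps of the kind a 1,3-dipolar cycloaddition of a diazo compound to an alkene: -23.3 kcal/mol, 34%; 54 steps of the kind an ester pyrolysis (syn elimination of an acid from a carboxylic or carbonic ester): +9.6 kcal/mol, 53%. At the more reliable ωB97M-V/def2-TZVP the median reaction energy for the 1,3-dipolar cycloaddition of a diazo compound to an alkene would be about -31 kcal/mol in place of -23.3 kcal/mol.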